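`CC(=O)N(C)[C:5]1=[C:3](Cl)[C:1](=[O:6])[C:8](=[O:7])[O:10]1>>CC(=O)N(C)[C:5]([C:3](Cl)=[C:1]=[O:6])=[O:10].[C-:8]#[O+:7]`

`CC(=O)c1ccc([C:5]2=[C:3](Cl)[C:1](=[O:6])[C:8](=[O:7])[O:10]2)cc1>>CC(=O)c1ccc([C:5]([C:3](Cl)=[C:1]=[O:6])=[O:10])cc1.[C-:8]#[O+:7]`

The pair shown is made of two reactions of a single class: from left to right as drawn, a loss of carbon monoxide from a furan-2,3-dione to an alpha-oxoketene each time.

Both members start from the same five-membered ring of four carbons and one oxygen, and both end as an open chain beside carbon monoxide. On the left-hand side of each reaction stands one molecule. In that ring, O10 joins C5 to C8, C1 and C8 each carry a carbonyl oxygen (O6 and O7), and chlorine sits on C3. On the right-hand side stand two molecules: the alpha-oxoketene and carbon monoxide, which is made up of C8 and O7.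

Two bonds break in each reaction, O10-C8 and C8-C1, and these take C8 and O7 out of the ring. No bond appears between atoms that were unconnected on the left-hand side. O10-C5 rises to a double bond, and so does C1-C3. C3-C5 drops to a single bond. C8-O7, a double bond on the left, is a triple bond on the right.

The one group that changes stands on C5. In the acetyl(methyl)amino member, C5 carries a nitrogen bearing a methyl group and an acetyl group. In the 4-acetylphenyl member, C5 carries a benzene ring with an acetyl group at the ring position opposite. On the left-hand side this group sits on the ring atom C5, and on the right-hand side it sits on C5 again, now the carbonyl carbon of the open chain.

Two reaction energies within 1.0 kcal/mol of each other are too close to call; otherwise the more negative one is named as the lower; either member's reaction energy is a difference between the separate, relaxed molecules of the two sides: right-hand side less left-hand side; the structures of reactants and products were optimised once, in the gas phase, and both media use them; the reaction energies compared are electronic ones, from the single level B3LYP-D3(BJ)/def2-SVP.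

In the gas phase, 21.4 kcal/mol is computed as the reaction energy of the acetyl(methyl)amino member, 28.8 kcal/mol as that of the 4-acetylphenyl member: the acetyl(methyl)amino member is lower in reaction energy by 7.4 kcal/mol.

The reaction energies in a conductor-like polarizable continuum model of toluene are 22.9 kcal/mol (the acetyl(methyl)amino member) and 29.8 kcal/mol (the 4-acetylphenyl member); the acetyl(methyl)amino member's reaction energy is the lower of the two, by 6.9 kcal/mol.

On paper, the 4-acetylphenyl member's reaction forwards and the acetyl(methyl)amino member's backwards add up to an exchange, whose energy is the 4-acetylphenyl member's reaction energy less the acetyl(methyl)amino member's.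

The step from the gas phase to the conductor-like model of toluene changes the reaction energy of the acetyl(methyl)amino member by +1.5 kcal/mol and that of the 4-acetylphenyl member by +1.0 kcal/mol; the difference between the two changes by 0.5 kcal/mol, from +7.4 kcal/mol to +6.9 kcal/mol.

The count for this class covers 341 pairs built from 235 reactions: the median sizes are 0.9 kcal/mol for the shift of a reaction energy and 0.2 kcal/mol for the change of a difference; in eight pairs out of ten the change stays at 0.5 kcal/mol or less; of 196 pairs with a lower member in the gas phase, that member is still the lower in the conductor-like model of toluene in 190, the other one in none, and the call is too close in 6; that count includes this pair.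

Given a further pair from this class, take the difference in the conductor-like model of toluene to be its value in the gas phase: within 0.5 kcal/mol of that value eight times out of ten; the lower member stays the lower in 190 of 196 pairs that can be ranked; one reaction energy alone shifts by 0.9 kcal/mol in the median, at least double the 0.2 kcal/mol of a difference; the accuracy of the continuum model is not what these counts test.

This pair: a change of 0.5 kcal/mol in the difference, within the 0.5 kcal/mol that covers eight pairs in ten; in the gas phase as in the conductor-like model of toluene, the lower reaction energy belongs to the acetyl(methyl)amino member.

How often such an estimate holds was counted on some computed cases of the class; for further cases it may hold less often.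

B3LYP-D3(BJ)/def2-SVP puts the gas-phase reaction energies too high: on the same geometries ωB97M-V/def2-TZVP gives +13.4 kcal/mol for the acetyl(methyl)amino member and +20.1 kcal/mol for the 4-acetylphenyl member.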